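Question: which bonds change in this step, and where does the shift of its barrier stand within its class? In `CC[C@@H:3]([CH:6]=[CH2:7])[S:4][C:1]#[N:8]>>CC/[CH:3]=[CH:6]/[CH2:7][N:8]=[C:1]=[S:4]`, C3 of the reactant carries an ethyl group, a hydrogen, a vinyl group made of C6 and C7, and the sulfur S4 of a thiocyanate group, whose cyano carbon C1 is triply bonded to N8. The step drawn here, read from left to right, is a [3,3]-sigmatropic rearrangement of an allylic cyanate or thiocyanate to an isocyanate or isothiocyanate. The product is an isothiocyanate: N8 is bonded to the methylene C7, and C1 stands between N8 and S4. S4-C3 breaks and N8-C7 forms in the same step. C3-C6 rises to a double bond, and C6-C7 drops to a single bond. C1-S4 rises to a double bond, and N8-C1, triple in the reactant, is double in the product. C3 is a stereocentre in the reactant and an alkene carbon in the product, where the new double bond is drawn trans. At the saddle point, the reacting atoms C3, S4, C1, N8, C7 and C6 form a ring of six atoms. All barriers rest on electronic energies from B3LYP-D3(BJ)/def2-SVP; the structures are the gas-phase ones throughout, and a solvent model is laid on them in single-point calculations; a barrier is counted from the reactant at its lowest located minimum. In a conductor-like polarizable continuum model of acetonitrile this step's barrier is 16.3 kcal/mol; in the SMD (solvation model based on density) continuum model of acetonitrile it is 14.9 kcal/mol; that makes a shift of -1.4 kcal/mol. With 384 steps of this class counted, the shifts centre on a median of -0.7 kcal/mol, with eight of ten inside -1.3 kcal/mol to -0.3 kcal/mol; this step, itself counted, lies below that span. For a further step that belongs to this class, the barrier in the conductor-like model of acetonitrile less 0.7 kcal/mol serves as the estimate of the one in the SMD model of acetonitrile, in most cases within 0.6 kcal/mol (so far does the span reach from its median); what the margin covers is the shift's spread among the counted steps, not a model's error; the margin of this class is larger than half of its median shift (0.6 kcal/mol against 0.7 kcal/mol): in eight of ten counted steps the barrier shifts the same way, by -1.3 kcal/mol at one end and -0.3 kcal/mol at the other. Worked through for this step, 16.3 kcal/mol less 0.7 kcal/mol equals 15.6 kcal/mol; computed in the SMD model of acetonitrile, the barrier is 14.9 kcal/mol; the gap, 0.7 kcal/mol, lies outside the margin; without the 0.7 kcal/mol of the rule the gap is 1.4 kcal/mol.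

How often such an estimate holds was counted on some computed cases of the class; for further cases it may hold less often.

On the same geometries the more reliable ωB97M-V/def2-TZVP puts this step's gas-phase barrier 8.3 kcal/mol higher than B3LYP-D3(BJ)/def2-SVP does.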